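Look at what is drawn, and start with the atoms that react: `COC[C:2](C)=[O+:7][BH-:5](C)C>>COC[C@H:2](C)[O:7][B:5](C)C`. You see C2 carrying a methyl group and a methoxymethyl group, with a double bond to O7 and a plus charge on that oxygen. O7 is bonded to B5 as well, and B5 carries two methyl groups, H5 and a minus charge. What has to change? The H5-C2 bond forms, the B5-H5 bond breaks, and C2-O7 drops to a single bond.

The step drawn here, read from left to right, is a hydride shift from boron to carbon in the Lewis adduct of a borane and a carbonyl compound.

What would you expect from the structures alone? The forecaster reasoned that the ether oxygen would make C2 a somewhat better hydride acceptor. It reasoned that the methyl groups on boron would make the hydride more hydridic. It expected the tight geometry to force the hydride onto C2 at a poor angle. The forecaster concluded that a real barrier would remain.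

And the energy of the whole step? The forecaster argued that a weak boron-hydrogen bond and the carbon-oxygen pi bond would be spent. It expected a strong carbon-hydrogen bond and a genuinely covalent oxygen-boron link in return. It reasoned that losing the charge separation of the adduct would favour the product further. The forecaster concluded that the step would run downhill.

So how high is the climb? The level is ωB97M-V/def2-TZVP//B3LYP-D3(BJ)/def2-SVP in the gas phase and the energies are given in electronic energy, unless something else is named; a barrier is counted from the reactant at its lowest located minimum. Begin with the bare electronic energy, where the calculation gives a barrier in electronic energy above the reactant at its lowest located minimum at ωB97M-V/def2-TZVP//B3LYP-D3(BJ)/def2-SVP in the gas phase that comes to 12.2 kcal/mol. The blind forecast of 12.0 kcal/mol for the barrier in electronic energy above the reactant at its lowest located minimum at ωB97M-V/def2-TZVP//B3LYP-D3(BJ)/def2-SVP in the gas phase was 0.2 kcal/mol too low, which counts as a hit.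

Now take the kinds of energy one at a time. Zero-point energy is the vibrational energy that a molecule keeps even in its lowest vibrational state. Include it, and you read a barrier in electronic energy with zero-point energy above the reactant at its lowest located minimum at ωB97M-V/def2-TZVP//B3LYP-D3(BJ)/def2-SVP in the gas phase that comes to 11.5 kcal/mol. Enthalpy brings you to a barrier in enthalpy above the reactant at its lowest located minimum at ωB97M-V/def2-TZVP//B3LYP-D3(BJ)/def2-SVP in the gas phase that comes to 11.2 kcal/mol. Free energy comes next, with a barrier in free energy (harmonic, 1 atm) above the reactant at its lowest located minimum at ωB97M-V/def2-TZVP//B3LYP-D3(BJ)/def2-SVP in the gas phase that comes to 12.0 kcal/mol. Treat the low modes after Grimme, and you have a barrier in free energy (low modes after Grimme, 1 atm) above the reactant at its lowest located minimum at ωB97M-V/def2-TZVP//B3LYP-D3(BJ)/def2-SVP in the gas phase that comes to 11.9 kcal/mol. What about the standard state? Change it, and the harmonic treatment gives a barrier in free energy (harmonic, 1 M) above the reactant at its lowest located minimum at ωB97M-V/def2-TZVP//B3LYP-D3(BJ)/def2-SVP in the gas phase that comes to 12.0 kcal/mol. The Grimme treatment then gives a barrier in free energy (low modes after Grimme, 1 M) above the reactant at its lowest located minimum at ωB97M-V/def2-TZVP//B3LYP-D3(BJ)/def2-SVP in the gas phase that comes to 11.9 kcal/mol.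

Where does the count start? Every barrier so far starts from the reactant at its lowest located minimum. Take the other zero, and you find a barrier in electronic energy above the minimum at the reactant end of the path at ωB97M-V/def2-TZVP//B3LYP-D3(BJ)/def2-SVP in the gas phase that comes to 12.1 kcal/mol.

Where does the step lead? The path ends with a reaction energy in electronic energy between the minima at the two ends of the path at ωB97M-V/def2-TZVP//B3LYP-D3(BJ)/def2-SVP in the gas phase that comes to -41.1 kcal/mol. The step shows a reaction energy in electronic energy between the minima at the two ends of the path at B3LYP-D3(BJ)/def2-SVP in the gas phase that comes to -40.7 kcal/mol. The calculation reports a reaction energy in electronic energy between the separate, relaxed molecules of the two sides at ωB97M-V/def2-TZVP//B3LYP-D3(BJ)/def2-SVP in the gas phase that comes to -41.3 kcal/mol. The blind forecast of -30.0 kcal/mol for the reaction energy in electronic energy between the separate, relaxed molecules of the two sides at ωB97M-V/def2-TZVP//B3LYP-D3(BJ)/def2-SVP in the gas phase was 11.3 kcal/mol too high.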